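`N#Cc1ccc([C@@H:5]([CH:1]=[CH2:2])[S:7][C:4]#[N:9])cc1>>N#Cc1ccc(/[CH:5]=[CH:1]/[CH2:2][N:9]=[C:4]=[S:7])cc1`

`C1CCC([C@@H:5]([CH:1]=[CH2:2])[S:7][C:4]#[N:9])C1>>C1CCC(/[CH:5]=[CH:1]/[CH2:2][N:9]=[C:4]=[S:7])C1`

Read from left to right, both reactions drawn here are of one class: each is a [3,3]-sigmatropic rearrangement of an allylic cyanate or thiocyanate to an isocyanate or isothiocyanate.

The reacting atoms are common to both: each reactant is an allylic thiocyanate built on C5, which carries a hydrogen, a vinyl unit and the sulfur S7. In the vinyl unit, C1 is bonded to C5 and C2 is the terminal methylene carbon. S7 is bonded to C4, and C4 is triply bonded to N9. In both reactions N9-C2 forms and S7-C5 breaks. C1-C2 drops to a single bond, C5-C1 rises to a double bond, C4-S7 rises to a double bond, and the triple bond between N9 and C4 becomes a double bond. At the transition state, C2, C1, C5, S7, C4 and N9 form a ring of six atoms. The one group that differs stands on C5, directly on an atom whose bond to S7 breaks. In the 4-cyanophenyl member it is a benzene ring with a cyano group at the position opposite C5. In the cyclopentyl member it is a saturated ring of five carbons. Each product is an allylic isothiocyanate, with N9 attached to C2 and a trans double bond between C1 and C5.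

Either member's barrier starts from the reactant at its lowest located minimum; both levels are asked on one set of geometries, optimised at B3LYP-D3(BJ)/def2-SVP; at 1.0 kcal/mol or less a gap counts as too close to call; all barriers here are electronic energies in the gas phase. At B3LYP-D3(BJ)/def2-SVP the calculation gives 12.2 kcal/mol for the 4-cyanophenyl member and 16.3 kcal/mol for the cyclopentyl member; the gap is 4.1 kcal/mol, and the lower barrier is the 4-cyanophenyl member's. For the 4-cyanophenyl member the barrier at B3LYP-D3(BJ)/def2-TZVP is 12.6 kcal/mol, for the cyclopentyl member it is 16.5 kcal/mol, a gap of 3.9 kcal/mol with the 4-cyanophenyl member as the lower. The barriers move by +0.4 kcal/mol for the 4-cyanophenyl member and by +0.2 kcal/mol for the cyclopentyl member between B3LYP-D3(BJ)/def2-SVP and B3LYP-D3(BJ)/def2-TZVP; the cyclopentyl member's barrier less the 4-cyanophenyl member's makes a gap of +4.1 kcal/mol before the change and of +3.9 kcal/mol after, a move of 0.2 kcal/mol. Across 206 counted pairs of 148 reactions in this class, a single barrier moves by a median of 2.0 kcal/mol, the gap of a pair by a median of 0.4 kcal/mol, signs left aside; eight of ten gaps keep within 0.7 kcal/mol; 141 of the pairs have a gap that is called at B3LYP-D3(BJ)/def2-SVP: at B3LYP-D3(BJ)/def2-TZVP the order is kept in 134 of these, turned round in none and too close to call in 7; this pair is one of those counted. For a further pair of this class, the gap at B3LYP-D3(BJ)/def2-SVP stands for the gap at B3LYP-D3(BJ)/def2-TZVP, give or take 0.7 kcal/mol in eight cases of ten; a single barrier is another matter: its median move, 2.0 kcal/mol, is at least twice the gap's, 0.4 kcal/mol; the 0.7 kcal/mol comes from the spread of the gaps' moves and holds nothing of the error of either level. Worked on this pair: a move of 0.2 kcal/mol, within the 0.7 kcal/mol that eight of ten keep; the order of the two holds, with the 4-cyanophenyl member the lower at B3LYP-D3(BJ)/def2-SVP as at B3LYP-D3(BJ)/def2-TZVP.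

How often such an estimate holds was counted on some computed cases of the class; for further cases it may hold less often.

On the same geometries the more reliable ωB97M-V/def2-TZVP gives barriers of 22.3 kcal/mol for the 4-cyanophenyl member and 24.8 kcal/mol for the cyclopentyl member.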